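The drawing, `C[C:5](C)=[CH:3][CH2:8][O:9][S@@:4](=O)C(F)F>>C[C:5](C)([CH:3]=[CH2:8])[S:4](=O)(C(F)F)=[O:9]`, puts two methyl groups on C5 and a single hydrogen on C3, the two ends of the alkene of the reactant. C8 is a methylene carbon bonded to C3 and to O9, and O9 links it to S4. S4 carries a doubly bonded oxygen and a difluoromethyl group, and it is drawn with a defined configuration. As drawn, from left to right, this step is a [2,3] rearrangement of an allyl sulfinate to an allyl sulfone. At one end of the reacting chain, C5-S4 forms, a new carbon-sulfur bond. At the other, C8-O9 breaks, which parts the methylene carbon from oxygen. C5-C3 drops to a single bond, C3-C8 rises to a double bond, and O9-S4 rises to a double bond. At the saddle point the reacting atoms C5, C3, C8, O9 and S4 form a ring of five atoms. The product, `[CH2:8]=[CH:3][C:5](C)(C)[S:4](=O)(=[O:9])C(F)F`, has a quaternary carbon at C5, which now bears S4 and a vinyl group with C8 as its methylene end, and S4 now bears two doubly bonded oxygens. Counted from the reactant at its lowest located minimum: electronic energies, gas phase, geometries from B3LYP-D3(BJ)/def2-SVP throughout. From B3LYP-D3(BJ)/def2-SVP to B3LYP-D3(BJ)/def2-TZVP this step's barrier goes from 31.5 kcal/mol to 24.9 kcal/mol: by -6.6 kcal/mol. In its class 98 steps are computed alike, median move -7.1 kcal/mol; eight of ten of those steps lie between -7.8 kcal/mol and -6.1 kcal/mol: this step lies inside that span. For a next step computed alike expect the barrier at B3LYP-D3(BJ)/def2-TZVP within 1.0 kcal/mol of its barrier at B3LYP-D3(BJ)/def2-SVP plus the class's median: in the class itself that held for eight of ten or more of the steps. Left as they are, this step's two barriers are 6.6 kcal/mol apart; the sum with the median is 24.4 kcal/mol, 0.5 kcal/mol the distance left: within the allowance. None of the 98 steps counted is this step.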